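Notes on one forecast, for later. What the forecaster could see: the structures, the bonds that change, the level and the medium. What it could not see: any number of the calculation.

The step as drawn is `CC(C)[C:6]([C:5](C)=[O:1])=[C:3]=[O:2].CO[C:9]#[CH:4]>>CO[c:9]1[c:3](=[O:2])[c:6](C(C)C)[c:5](C)[o:1][cH:4]1`. As drawn, from left to right, this step is a [4+2] cycloaddition of an alpha-oxoketene with an alkyne to a 4H-pyran-4-one. Partner A is `C[C:5](=[O:1])[C:6](=[C:3]=[O:2])C(C)C`, which bears O1, O2, C3, C5 and C6, and partner B is `[CH:4]#[C:9]OC`, which bears C4 and C9.

Reading the structures first. O1 is the carbonyl oxygen on C5, and C5 also carries a methyl group. C5 is joined to C6, which carries the isopropyl group. C6 is double-bonded to C3, the ketene carbon that holds O2. C9 bears the methoxy group, and C4 is the terminal alkyne carbon with its hydrogen. The bonds that form are O1-C4 and C3-C9. The product is a six-membered ring. In the drawn product O1-C5 drops to a single bond, C6-C3 drops to a single bond, C4-C9 drops to a double bond and C5-C6 rises to a double bond.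

The forecaster reasoned that C3 was the electrophilic site of partner A and O1 its nucleophilic end. It thought the methoxy group would push electron density onto C4 and leave C9 relatively electron-poor. The forecaster judged that joining C3 to C9 and O1 to C4 was the electronically less favourable pairing. A barrier above that of a well-matched pairing would be the result. The forecaster thought the high reactivity of the cumulated ketene would keep the barrier in check. Bonding at C3 should be the driving event because C3 would be strongly electrophilic with its in-plane orbital exposed. The forecaster expected C3-C9 to be the shorter of the two distances and O1-C4 the longer. It pictured the ketene and the alkyne as only partly bent. The forecaster concluded that the transition state would be central.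

Height comes first. Energies are given in electronic energy at ωB97M-V/def2-TZVP//B3LYP-D3(BJ)/def2-SVP in the gas phase, unless something else is named, and a barrier is counted from the complex of the two partners. On the geometries optimised at B3LYP-D3(BJ)/def2-SVP, the saddle point's and those of the minima on both sides, the barrier in electronic energy above the complex of the two partners in the gas phase comes to 24.6 kcal/mol at B3LYP-D3(BJ)/def2-SVP, 26.5 kcal/mol at B3LYP-D3(BJ)/def2-TZVP, 28.3 kcal/mol at M06-2X/6-31G(d), 29.4 kcal/mol at ωB97X-D/def2-SVP and 30.3 kcal/mol at ωB97M-V/def2-TZVP. The blind forecast of 22.0 kcal/mol for the barrier in electronic energy above the complex of the two partners at ωB97M-V/def2-TZVP//B3LYP-D3(BJ)/def2-SVP in the gas phase came out 8.3 kcal/mol too low.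

For the whole step the calculation has a -57.5 kcal/mol reaction energy in electronic energy between the minima at the two ends of the path at ωB97M-V/def2-TZVP//B3LYP-D3(BJ)/def2-SVP in the gas phase.

What does the climb pay for? Each partner has to be deformed to reach the saddle point. The electronic distortion energy of partner A at B3LYP-D3(BJ)/def2-SVP in the gas phase, 18.5 kcal/mol, is larger than that of partner B, 11.6 kcal/mol. Set against that stands an electronic interaction energy of -9.2 kcal/mol between the two distorted partners at the transition state at B3LYP-D3(BJ)/def2-SVP in the gas phase.

Next the frontier orbitals of the two partners, taken apart. Partner A has the HOMO of partner A at -6.7 eV at B3LYP-D3(BJ)/def2-SVP and the LUMO of partner A at -1.4 eV at B3LYP-D3(BJ)/def2-SVP. Partner B has the HOMO of partner B at -6.6 eV at B3LYP-D3(BJ)/def2-SVP and the LUMO of partner B at 1.3 eV at B3LYP-D3(BJ)/def2-SVP. The gap from the HOMO of partner A to the LUMO of partner B at B3LYP-D3(BJ)/def2-SVP, 8.0 eV, is larger than the gap from the HOMO of partner B to the LUMO of partner A at B3LYP-D3(BJ)/def2-SVP, 5.2 eV.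

Does charge move between them at the saddle point? Charges are IAO charges and bond orders are Wiberg bond orders in the IAO basis, at B3LYP-D3(BJ)/def2-SVP. Partner B has given up 0.11 e of charge at the transition state, and partner A has taken up 0.11 e of charge at the transition state.

On to the geometry, starting from where the two new bonds end: the path closes with C3-C9 at 1.48 Å at the product end of the path and O1-C4 at 1.35 Å. The optimised saddle point has C3-C9 at 2.06 Å at the transition state. The forecast of 2.10 Å for C3-C9 came out 0.04 Å too long, which counts as a hit. At the oxygen end of the ring the same structure has O1-C4 at 2.17 Å. The forecast of 2.40 Å for O1-C4 came out 0.23 Å too long.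

That leaves the look of the transition state. Along the path the bonds change in one stage. The bond order of C3-C9 at the transition state, 0.33, is larger than that of O1-C4, 0.21. The bonds already present in the partners stand at a bond order of 1.38 for C6-C3 at the transition state, a bond order of 1.24 for C5-C6 and a bond order of 2.32 for C4-C9. Counting progress, O1-C4 stands at 20% of its change in bond order, and C3-C9 stands at 32% of its change in bond order. On average the two forming bonds stand at 26% of their change in bond order. The blind forecast that the transition state would be central does not hold: the saddle point is early.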